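`CC(=O)/[CH:2]=[N+:8](/C)[O-:6].CC(C)C[C:1]#[CH:5]`

An acetyl group sits on C2 of the nitrone `CC(=O)/[CH:2]=[N+:8](/C)[O-:6]`, and a methyl group and the formally negative oxygen O6 sit on the formally positive N8. C2 also carries one hydrogen and is joined to N8 by a double bond. The alkyne `CC(C)C[C:1]#[CH:5]` has an isobutyl group on C1 and a hydrogen on C5, and a triple bond joins these two carbons. The nitrone offers the ends C2 and O6, the alkyne offers the ends C1 and C5, and two pairings of these ends are possible.

The path named substituted carbon at oxygen is drawn as `CC(=O)/[CH:2]=[N+:8](/C)[O-:6].CC(C)C[C:1]#[CH:5]>>CC(=O)[C@H:2]1[N:8](C)[O:6][C:1](CC(C)C)=[CH:5]1`. On it C2-C5 forms and O6-C1 forms, and the isobutyl-bearing C1 ends up bonded to O6. The path named substituted carbon at carbon is drawn as `CC(=O)/[CH:2]=[N+:8](/C)[O-:6].CC(C)C[C:1]#[CH:5]>>CC(=O)[C@H:2]1[N:8](C)[O:6][CH:5]=[C:1]1CC(C)C`. On it C2-C1 forms and O6-C5 forms, and C1 ends up bonded to C2. On each path C2-N8 drops to a single bond and C1-C5 drops to a double bond. The products are `CC(=O)[C@@H:2]1[CH:5]=[C:1](CC(C)C)[O:6][N:8]1C` and `CC(=O)[C@@H:2]1[C:1](CC(C)C)=[CH:5][O:6][N:8]1C`, in that order. Each is a five-membered ring with nitrogen and oxygen next to each other, and each keeps the acetyl group on the ring carbon bonded to nitrogen. The two differ in the ring position of the isobutyl group: its ring carbon is bonded to oxygen in the first and to the acetyl-bearing carbon in the second. The transition states of both paths hold the reacting atoms in a ring of five atoms, and both are s-trans, with the oxygen of the acetyl group on the side of its bond to C2 away from C2-N8.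

The forecaster reasoned that the acetyl group would pull electron density out of the dipole and leave C2 the strongly accepting end. It reasoned that the isobutyl group would act as a mild donor and would leave C5 the nucleophilic end of the alkyne. To the forecaster, C2 and C5 would then be the natural match of acceptor and donor. The forecaster expected that C1 would meet trouble at C2, where two substituted centres would come up against each other head on. It reasoned that C1 closing onto O6 would meet only the oxygen lone pairs. The forecaster judged that the substituted carbon at oxygen path would have the lower barrier. It expected that the two barriers would stand clearly apart.

What follows is electronic energy at ωB97M-V/def2-TZVP on geometries from B3LYP-D3(BJ)/def2-SVP in the gas phase, with each barrier counted from the separated molecules, wherever nothing else is named. Now the barriers of the two paths. The blind forecast that the substituted carbon at oxygen path would have the lower barrier holds: the barrier in electronic energy above the separated molecules at ωB97M-V/def2-TZVP//B3LYP-D3(BJ)/def2-SVP in the gas phase on the substituted carbon at oxygen path, 11.2 kcal/mol, is lower than that on the substituted carbon at carbon path, 12.4 kcal/mol. The gap between them is a separate question. The blind forecast of 2.5 kcal/mol for the gap by which the substituted carbon at oxygen path would lie below the other, both barriers taken in electronic energy above the separated molecules at ωB97M-V/def2-TZVP//B3LYP-D3(BJ)/def2-SVP in the gas phase, came out 1.3 kcal/mol too large, which counts as a hit. In the calculation, the barrier in electronic energy above the separated molecules at ωB97M-V/def2-TZVP//B3LYP-D3(BJ)/def2-SVP in the gas phase of the substituted carbon at carbon path lies 1.2 kcal/mol above that of the substituted carbon at oxygen path, and the substituted carbon at oxygen path is favoured over the substituted carbon at carbon path, of the paths computed.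

The two saddle points remain to be compared. Bond orders are Wiberg bond orders in the IAO basis, at B3LYP-D3(BJ)/def2-SVP. How far have the new bonds come at each saddle point? C2-C5 has made 35% of its change in bond order at the transition state of the substituted carbon at oxygen path, and O6-C1 has made 29% of its change in bond order. The partner path has its own pair of new bonds. C2-C1 has made 32% of its change in bond order at the transition state of the substituted carbon at carbon path, and O6-C5 has made 35% of its change in bond order. O6-C5 and C2-C1 are about equally far along at the transition state of the substituted carbon at carbon path. Read across the fork, the two paths are about the same in the mean share of their change in bond order that the two forming bonds have made and the synchronicity, all at the transition state. On where the saddle points stand, the transition state is early in both paths. The products then come into the comparison: the reaction energy in electronic energy between the separate, relaxed molecules of the two sides at ωB97M-V/def2-TZVP//B3LYP-D3(BJ)/def2-SVP in the gas phase on the substituted carbon at carbon path, -49.2 kcal/mol, is higher than that on the substituted carbon at oxygen path, -51.8 kcal/mol. The same two saddle points have a second pair of barriers: the barrier in electronic energy above the separated molecules at B3LYP-D3(BJ)/def2-SVP in the gas phase on the substituted carbon at oxygen path, 7.9 kcal/mol, and that on the substituted carbon at carbon path, 8.1 kcal/mol, are about the same.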